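For the ring cleavage `C[C:5]1(C)[O:8][O:3][NH:2][CH2:7]1>>C[C:5](C)=[O+:8][O-:3].[NH:2]=[CH2:7]`, how high is the barrier above the reactant, and where between the two sides does the transition state lie? Give the answer in the following convention. The RGD1 data set gives the saddle point and the energies: electronic energies at B3LYP-D3/TZVP in the gas phase, each side as the set optimised it, each molecule on its own. Ours, on the set's geometries, are the bond orders (Wiberg, IAO basis) and the IAO charges, at B3LYP-D3(BJ)/def2-SVP. The set assigned the saddle point to this reaction with a trained classifier, and it reports no path followed from it at a DFT level.

Read the structures. The reactant `C[C:5]1(C)[O:8][O:3][NH:2][CH2:7]1` is a five-membered ring in which C5 bears two methyl groups and is bonded to O8 and C7, O8 is bonded to O3, O3 to N2, and N2 to C7. The product side has two molecules: `C[C:5](C)=[O+:8][O-:3]` keeps C5, O8 and O3, and `[NH:2]=[CH2:7]` keeps N2 and C7. Two ring bonds are therefore cut: N2-O3 breaks, and C5-C7 breaks. In the drawn products C7-N2 rises to a double bond and C5-O8 rises to a double bond, while the bond between O8 and O3 stays. The reacting atoms are the five ring atoms themselves.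

What does the saddle point look like at the two breaking bonds? The optimised structure has 2.15 Å for N2-O3 and 2.06 Å for C5-C7 at the transition state. How much bonding remains there? On that, the bond order of N2-O3 at the transition state, 0.36, is smaller than that of C5-C7, 0.42. What of the two bonds drawn double in the products? The analysis assigns a bond order of 1.57 for C7-N2 at the transition state and a bond order of 1.21 for C5-O8.

How much of the change is made at the saddle point? In shares, N2-O3 has made 67% of its change in bond order, and C5-C7 has made 55% of its change in bond order. For the pair, on average the two breaking bonds stand at 61% of their change in bond order. On its position between the two sides, the transition state is late.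

How high is the climb? The calculation gives a barrier of 38.1 kcal/mol above the reactant. What does the cleavage cost between the two sides? The energies yield a reaction energy that comes to 22.5 kcal/mol. For the way back, the two fragments face a 15.7 kcal/mol reverse barrier above the separate products.

Answer: a barrier of 38.1 kcal/mol above the reactant at B3LYP-D3/TZVP; a late transition state.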